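`C[C:4](C)=[N+:1]=[N-:8].CO[C:3](C)=[CH2:5]>>CO[C@:3]1(C)[C:4](C)(C)[N:1]=[N:8][CH2:5]1`

`C[C:4](C)=[N+:1]=[N-:8].C[C:3](C)=[CH2:5]>>C[C:4]1(C)[N:1]=[N:8][CH2:5][C:3]1(C)C`

The two reactions drawn here belong to one class: read from left to right, each is a 1,3-dipolar cycloaddition of a diazo compound to an alkene.

Same in both reactions: the diazo compound, a chain of C4, N1 and N8 with two methyl groups on C4, the positive formal charge on N1 and the negative one on N8. Its partner each time is an alkene, with C3 double-bonded to the methylene end C5 and one methyl group on C3. The bond changes are shared by the methoxy member and the methyl member. C4-C3 forms and N8-C5 forms. No bond breaks outright as drawn. C4-N1 drops to a single bond, and C3-C5 drops to a single bond. The nitrogen-nitrogen link is drawn double on both sides.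

The one change is the second group on C3: a methoxy group, attached through its oxygen, in the methoxy member, and a methyl group in the methyl member. That group sits directly on a reacting atom, C3 being an atom that gains a bond.

Each product is a five-membered ring of C3, C4, N1, N8 and C5, with a double bond between the nitrogens and the two methyl groups still on C4. In the methoxy member's product, C3 holds the methoxy group and a methyl group and is a stereocentre. In the methyl member's product, C3 holds two methyl groups.

Which barrier is the lower is said only for gaps over 1.0 kcal/mol; the numbers compared are barriers at B3LYP-D3(BJ)/def2-SVP in the gas phase; both kinds of energy are computed on one set of geometries, optimised at B3LYP-D3(BJ)/def2-SVP, with the harmonic frequencies from there; the zero of both barriers is the separated molecules; 298.15 K and 1 atm, ideal gas, are the conditions of the free energies; from two separated molecules a barrier in free energy also counts the free motion that is lost when the two move as one at the saddle point, which the electronic energy leaves out.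

The barriers in electronic energy are 16.7 kcal/mol for the methoxy member and 14.4 kcal/mol for the methyl member, a gap of 2.3 kcal/mol with the methyl member as the lower.

In free energy the barrier is 31.3 kcal/mol for the methoxy member and 28.9 kcal/mol for the methyl member; between the two lies a gap of 2.4 kcal/mol, the methyl member being the lower.

The change from electronic energy to free energy moves the methoxy member's barrier by +14.6 kcal/mol and the methyl member's by +14.5 kcal/mol: the gap (the methyl member's barrier less the methoxy member's) goes from -2.3 kcal/mol to -2.4 kcal/mol and so moves by 0.1 kcal/mol.

Over 122 counted pairs, made of 139 reactions of this class, a barrier's move has a median size of 13.7 kcal/mol, a gap's move one of 0.5 kcal/mol, and eight of ten gaps move by no more than 1.0 kcal/mol; counted over the 102 pairs whose gap is called in electronic energy: the same order in free energy in 99, the other order in none, too close to call in 3; this pair is among those counted.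

With a further pair of the class in view, the estimate of the gap in free energy is the gap in electronic energy, to within 1.0 kcal/mol in eight cases of ten; the barriers themselves move at least twice as far: 13.7 kcal/mol in the median against 0.5 kcal/mol; these numbers are on the change of the kind of energy alone, not on how true the harmonic treatment is.

Worked on this pair: a move of 0.1 kcal/mol, within the allowance of 1.0 kcal/mol; the pair's order holds: the methyl member has the lower barrier in electronic energy and in free energy.

How often such an estimate holds was counted on some computed cases of the class; for further cases it may hold less often.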